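How close does a forecast made from the structures alone come to the computed transition state of this step?

Begin with what the forecaster could see, and what not. The forecaster saw the structures, the bonds that change, the level and the medium, and it saw no number from the calculation. The reaction as drawn is `[CH2:6]=[S+:4][O-:8].C[C:2](C)=[CH:1]C=O>>C[C:2]1(C)[O:8][S:4][CH2:6][C@H:1]1C=O`. The step drawn here, read from left to right, is a 1,3-dipolar cycloaddition of a sulfine (a thiocarbonyl oxide) to an alkene. To keep the two molecules apart, partner A is `[CH2:6]=[S+:4][O-:8]`, which bears S4, C6 and O8, and partner B is `C[C:2](C)=[CH:1]C=O`, which bears C1 and C2. Reading the drawing, C6 joins C1 and O8 joins C2, so a ring of five atoms closes. In the product, C1 carries the formyl group and C2 carries the two methyl groups.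

Now the forecaster's reasoning. The forecaster reasoned that the aldehyde group would make C2 the electrophilic end of partner B. It expected the softer end of partner A, C6, to pair with C1, and it expected C6-C1 to be the more advanced bond. The forecaster reasoned that O8-C2 should lag, as a hard oxygen meets a carbon slow to pyramidalize. It argued that the two methyl groups on C2 should add to the cost of bending that carbon. The forecaster judged that an activated acceptor and a reactive dipole should keep the barrier from the complex in check. It guessed one figure for that barrier and one length for each new bond. The forecaster concluded that the transition state should sit in the central region of the path.

Let us go through the calculation in the same order as the questions arose. The transition state is endo, with the formyl group s-trans to the reacting double bond. The optimised structure is a true saddle point, with a single imaginary frequency of 415i cm-1, and the path runs in one stage.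

Take the distances next, beginning at the far end of the path, where the ring is closed. There the calculation has a C6-C1 distance of 1.54 Å at the product end of the path and an O8-C2 distance of 1.45 Å.

Now go back to the saddle point and look at the carbon-carbon contact. The computed structure has a C6-C1 distance of 2.26 Å at the transition state. The forecast of 2.20 Å for C6-C1 came out 0.06 Å too short, which counts as a hit. The contact between oxygen and carbon comes next, with an O8-C2 distance of 2.17 Å. The forecast of 2.50 Å for O8-C2 came out 0.33 Å too long.

How far have the bonds come at that point? Here by bond order is meant the Wiberg bond order in the IAO basis, by charge the IAO charge, at B3LYP-D3(BJ)/def2-SVP. The saddle point carries a bond order of 0.35 for C6-C1 at the transition state and a bond order of 0.30 for O8-C2. Inside the partners it carries a bond order of 1.38 for C6-S4, a bond order of 1.40 for C1-C2 and a bond order of 1.13 for S4-O8. In terms of progress, the two forming bonds have made 33% of their change in bond order on average, and the calculation reports a synchronicity of 0.96 at the transition state. The blind forecast that the transition state would be central does not hold: the saddle point is early.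

That leaves the energy, and one convention has to be fixed for it: energies are given in electronic energy at ωB97M-V/def2-TZVP//B3LYP-D3(BJ)/def2-SVP in the gas phase, unless something else is named, and a barrier is counted from the complex of the two partners. The climb can be split into the price of deforming each partner and the attraction between them. The 13.7 kcal/mol of electronic energy to distort partner A, the 9.6 kcal/mol of electronic energy to distort partner B and the electronic interaction energy of -15.9 kcal/mol between them add up to the barrier of 7.4 kcal/mol in electronic energy above the separated molecules at B3LYP-D3(BJ)/def2-SVP in the gas phase. Of the two deformations, the electronic distortion energy of partner B at B3LYP-D3(BJ)/def2-SVP in the gas phase, 9.6 kcal/mol, is smaller than that of partner A, 13.7 kcal/mol.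

Over the whole path, the step has a reaction energy in electronic energy between the minima at the two ends of the path at ωB97M-V/def2-TZVP//B3LYP-D3(BJ)/def2-SVP in the gas phase that comes to -27.9 kcal/mol. For the climb itself, the calculation gives a barrier of 23.0 kcal/mol in electronic energy above the complex of the two partners at ωB97M-V/def2-TZVP//B3LYP-D3(BJ)/def2-SVP in the gas phase. The blind forecast of 19.0 kcal/mol for the barrier in electronic energy above the complex of the two partners at ωB97M-V/def2-TZVP//B3LYP-D3(BJ)/def2-SVP in the gas phase came out 4.0 kcal/mol too low.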